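In `C/[CH:3]=[CH:5]\Cl.N#Cc1cccc([C:7](=[O:2])[O:6][OH:10])c1>>C[C@H:3]1[C@@H:5](Cl)[O:10]1.N#Cc1cccc([C:7]([OH:2])=[O:6])c1`, C3-O10 and C5-O10 have to form, O10-H10 and O10-O6 have to break, and H10-O2 has to form. As drawn, from left to right, this step is an epoxidation of an alkene by a peracid (the Prilezhaev reaction). Reading the drawing as a bench chemist reads it, O10 starts in the peroxy group of the acid and ends in a three-membered ring with C3 and C5. C3 carries the methyl group and C5 carries the chlorine. H10 moves across to O2. On the alkene side, C3-C5 drops to a single bond. On the acid side, O6-C7 rises to a double bond and C7-O2 drops to a single bond. The cyano group on the benzene ring takes no part in any of these changes.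

The saddle point and the minima on both sides were optimised at B3LYP-D3(BJ)/def2-SVP, and each other level named here is a single point on those geometries. Three things are open. How high is the barrier? How much energy does the whole step give back? How far apart do the figures stand from one level to the next?

Unless the sentence names something else, read every energy as electronic energy at B3LYP-D3(BJ)/def2-SVP in the gas phase and every barrier as measured from the separated molecules. For the climb, the calculation arrives at an 11.8 kcal/mol barrier above the separated molecules, in electronic energy at B3LYP-D3(BJ)/def2-SVP in the gas phase. The whole step comes out with a reaction energy of -50.6 kcal/mol between the separate, relaxed molecules of the two sides, in electronic energy at B3LYP-D3(BJ)/def2-SVP in the gas phase.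

Next comes B3LYP/def2-SVP, with the dispersion term left out. This calculation has a 16.2 kcal/mol barrier above the separated molecules, in electronic energy at B3LYP/def2-SVP//B3LYP-D3(BJ)/def2-SVP in the gas phase. For the whole step it has a reaction energy of -50.7 kcal/mol between the separate, relaxed molecules of the two sides, in electronic energy at B3LYP/def2-SVP//B3LYP-D3(BJ)/def2-SVP in the gas phase. At B3LYP-D3(BJ)/def2-SVP, in electronic energy, the D3(BJ) dispersion term lowers the barrier, counted from the separated molecules, by 4.4 kcal/mol.

Now the dispersion term returns and the basis set changes, which brings us to B3LYP-D3(BJ)/def2-TZVP. The climb here is a 13.5 kcal/mol barrier above the separated molecules, in electronic energy at B3LYP-D3(BJ)/def2-TZVP//B3LYP-D3(BJ)/def2-SVP in the gas phase. The whole step carries a reaction energy of -47.9 kcal/mol between the separate, relaxed molecules of the two sides, in electronic energy at B3LYP-D3(BJ)/def2-TZVP//B3LYP-D3(BJ)/def2-SVP in the gas phase. Put against the starting level, going from B3LYP-D3(BJ)/def2-SVP to B3LYP-D3(BJ)/def2-TZVP//B3LYP-D3(BJ)/def2-SVP, in electronic energy in the gas phase, raises the barrier, counted from the separated molecules, by 1.7 kcal/mol.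

Three further levels remain, each with a functional of its own. Take M06-2X/6-311+G(d,p) to begin with. Its single point gives a 25.6 kcal/mol barrier above the separated molecules, in electronic energy at M06-2X/6-311+G(d,p)//B3LYP-D3(BJ)/def2-SVP in the gas phase. For the whole step it gives a reaction energy of -57.0 kcal/mol between the separate, relaxed molecules of the two sides, in electronic energy at M06-2X/6-311+G(d,p)//B3LYP-D3(BJ)/def2-SVP in the gas phase. Against the starting level, going from B3LYP-D3(BJ)/def2-SVP to M06-2X/6-311+G(d,p)//B3LYP-D3(BJ)/def2-SVP, in electronic energy in the gas phase, raises the barrier, counted from the separated molecules, by 13.8 kcal/mol.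

Then ωB97X-D/def2-TZVP. The saddle point sits at a 23.6 kcal/mol barrier above the separated molecules, in electronic energy at ωB97X-D/def2-TZVP//B3LYP-D3(BJ)/def2-SVP in the gas phase. The two sides of the drawing stand at a reaction energy of -53.2 kcal/mol between the separate, relaxed molecules of the two sides, in electronic energy at ωB97X-D/def2-TZVP//B3LYP-D3(BJ)/def2-SVP in the gas phase. Measured against the starting level, going from B3LYP-D3(BJ)/def2-SVP to ωB97X-D/def2-TZVP//B3LYP-D3(BJ)/def2-SVP, in electronic energy in the gas phase, raises the barrier, counted from the separated molecules, by 11.8 kcal/mol.

That leaves ωB97M-V/def2-TZVP. The saddle point here sits at a 23.6 kcal/mol barrier above the separated molecules, in electronic energy at ωB97M-V/def2-TZVP//B3LYP-D3(BJ)/def2-SVP in the gas phase. The two sides of the drawing stand at a reaction energy of -52.4 kcal/mol between the separate, relaxed molecules of the two sides, in electronic energy at ωB97M-V/def2-TZVP//B3LYP-D3(BJ)/def2-SVP in the gas phase. Once more against the starting level, going from B3LYP-D3(BJ)/def2-SVP to ωB97M-V/def2-TZVP//B3LYP-D3(BJ)/def2-SVP, in electronic energy in the gas phase, raises the barrier, counted from the separated molecules, by 11.8 kcal/mol.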